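The forecaster's first thought on seeing `C/N=[C:3](/N)[N:4](C)[C-:7]=[NH2+]` beside `C/N=[C:3](N)\[C:7](N)=[N:4]\C` is that we should be dealing with a shift of a carbon from nitrogen to the neighbouring carbon. Let us draw what is given before we go on with that reasoning. In the reactant N4 carries a methyl group, the guanidine carbon C3 and the formally anionic carbon C7, and C7 in turn is drawn with a double bond to a protonated nitrogen. In the product C3 is attached to C7, and N4 keeps its methyl group. So C7-C3 forms and C3-N4 breaks, and the three reacting atoms make a ring of three atoms at the transition state.

Now the forecast. The forecaster reasoned that the migrating carbon, being unsaturated, could use its pi system to bridge between the atom it leaves and the atom it approaches. It expected C3 to stand roughly equidistant from N4 and C7 in a triangular arrangement. The forecaster thought the lone pair on C7 would be a good nucleophile, though it mistakenly expected sharing with the protonated nitrogen to temper that somewhat; in fact that lone pair lies outside the pi system and is not shared with the nitrogen. N4 was thought to be a good leaving nitrogen. The forecaster concluded that the climb would be easier than for the shift of an alkyl group, since the pi system should assist the bridging. For the geometry, it expected the breaking bond to be stretched beyond its starting length, and it expected the forming bond to be still long, with bond making incomplete. The forecaster judged that breaking and making would be both partial and about equally advanced, and it guessed a central transition state.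

We turn to the computed structures, bond by bond, beginning with the new bond. At the saddle point the optimised geometry has a C7-C3 distance of 1.66 Å at the transition state, which we can set beside a C7-C3 distance of 1.52 Å at the product end of the path. On this contact, the blind forecast of 2.05 Å for C7-C3 at the transition state came out 0.39 Å too long.

The other side of the triangle is the bond that C3 gives up. Here the calculation starts from a C3-N4 distance of 1.45 Å at the reactant end of the path and arrives at a C3-N4 distance of 1.65 Å at the transition state. The forecast of 1.85 Å for C3-N4 came out 0.20 Å too long.

Lengths are one way of asking how far the triangle has come, and bond orders are another. A word on conventions as we write them on the board: charges are IAO charges and bond orders are Wiberg bond orders in the IAO basis, at B3LYP-D3(BJ)/def2-SVP. The two bonds to C3 show a C7-C3 bond order of 0.63 at the transition state and a C3-N4 bond order of 0.59. The third edge, between the two atoms that stay joined throughout, has a C7-N4 bond order of 1.42. Expressed as progress, C7-C3 stands at 66% of its change in bond order, and C3-N4 stands at 40% of its change in bond order. By this measure making runs ahead of breaking, whereas the forecaster had expected them to be about equally advanced. We also note that on average the two forming and breaking bonds stand at 53% of their change in bond order. Where that places the saddle point along the way: the blind forecast that the transition state would be central holds: this is a central transition state.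

The charges we write down in pairs, each atom at both places. The calculation has C7 with a charge of -0.14 e at the reactant end of the path and C7 with a charge of 0.05 e at the transition state. For the nitrogen we find N4 with a charge of -0.14 e at the reactant end of the path and N4 with a charge of -0.22 e at the transition state. The migrating carbon appears as C3 with a charge of 0.35 e at the reactant end of the path and C3 with a charge of 0.34 e at the transition state.

What remains is the energy, and for that we need to fix what we are quoting: energies are given in electronic energy at M06-2X/def2-TZVP//B3LYP-D3(BJ)/def2-SVP in the gas phase, unless something else is named, and a barrier is counted from the minimum at the reactant end of the path. Across the whole step the computed profile has a -23.2 kcal/mol reaction energy in electronic energy between the minima at the two ends of the path at M06-2X/def2-TZVP//B3LYP-D3(BJ)/def2-SVP in the gas phase. As for its form, the path has a single stage. How high does the three-atom ring stand? We obtain a barrier in electronic energy above the minimum at the reactant end of the path at M06-2X/def2-TZVP//B3LYP-D3(BJ)/def2-SVP in the gas phase that comes to 42.5 kcal/mol. Against that number, the blind forecast of 22.0 kcal/mol for the barrier in electronic energy above the minimum at the reactant end of the path at M06-2X/def2-TZVP//B3LYP-D3(BJ)/def2-SVP in the gas phase came out 20.5 kcal/mol too low.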